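Read from the left of `CO/[CH:9]=[CH:1]/COC/[CH:7]=[CH:2]/[C:3](F)=[CH2:4]>>CO[C@H:9]1[CH2:4][C:3](F)=[CH:2][C@H:7]2COC[C@@H:1]21`, a methoxy group sits on C9, a fluorine sits on C3, and a chain of methylene, oxygen and methylene links C1 to C7. C9 and C1 share a double bond. C7 and C2 share another, and C2 is joined by a single bond to C3, which carries a double bond to the methylene end C4.

Which bonds change? C4-C9 and C7-C1 are the two new bonds. C9-C1, C2-C7 and C4-C3 each drop to a single bond, and C3-C2 rises to a double bond. The product holds a six-membered carbon ring fused to a five-membered ring that contains the oxygen. As drawn, from left to right, this step is an intramolecular Diels-Alder reaction.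

Where does the geometry come from? The saddle point and the minima on both sides were optimised at B3LYP-D3(BJ)/def2-SVP, and each other level is a single point on those geometries. At the saddle point the two rings meet at a reacting carbon-carbon bond, and the ring fusion is trans.

What does each other level do to the barrier? Unless something else is named, an energy here is an electronic energy at B3LYP-D3(BJ)/def2-SVP in the gas phase and a barrier is counted from the reactant at its lowest located minimum.

Begin with a change of basis set alone. For this step, with B3LYP-D3(BJ)/def2-SVP as the reference, B3LYP-D3(BJ)/6-31G(d)//B3LYP-D3(BJ)/def2-SVP moves the barrier, counted from the reactant at its lowest located minimum, by no more than 0.3 kcal/mol, in electronic energy in the gas phase: the two values count as about the same.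

Now keep that basis set and change the functional. On the same geometries, with B3LYP-D3(BJ)/def2-SVP as the reference, M06-2X/6-31G(d)//B3LYP-D3(BJ)/def2-SVP gives a barrier, counted from the reactant at its lowest located minimum, that is 2.9 kcal/mol higher, in electronic energy in the gas phase.

The next level brings a new functional and a new basis set. For this saddle point, with B3LYP-D3(BJ)/def2-SVP as the reference, ωB97M-V/def2-TZVP//B3LYP-D3(BJ)/def2-SVP gives a barrier, counted from the reactant at its lowest located minimum, that is 5.6 kcal/mol higher, in electronic energy in the gas phase.

Two levels remain, and they share a functional. On the same structures, with B3LYP-D3(BJ)/def2-SVP as the reference, ωB97X-D/6-311+G(d,p)//B3LYP-D3(BJ)/def2-SVP gives a barrier, counted from the reactant at its lowest located minimum, that is 5.7 kcal/mol higher, in electronic energy in the gas phase. For the last of them, with B3LYP-D3(BJ)/def2-SVP as the reference, ωB97X-D/def2-TZVP//B3LYP-D3(BJ)/def2-SVP gives a barrier, counted from the reactant at its lowest located minimum, that is 6.6 kcal/mol higher, in electronic energy in the gas phase.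

How high, then, is the barrier at each level? For this step, the barrier in electronic energy above the reactant at its lowest located minimum in the gas phase, always with the saddle point and the minima on both sides as optimised at B3LYP-D3(BJ)/def2-SVP, comes to 29.9 kcal/mol at B3LYP-D3(BJ)/def2-SVP, 30.2 kcal/mol at B3LYP-D3(BJ)/6-31G(d), 32.8 kcal/mol at M06-2X/6-31G(d), 35.5 kcal/mol at ωB97M-V/def2-TZVP, 35.6 kcal/mol at ωB97X-D/6-311+G(d,p) and 36.5 kcal/mol at ωB97X-D/def2-TZVP.

And what separates the reactant from the product? The step has a -28.1 kcal/mol reaction energy at B3LYP-D3(BJ)/def2-SVP in the gas phase, in electronic energy, between the reactant and the product, each at its lowest located minimum, and beside it stands a -28.0 kcal/mol reaction energy at B3LYP-D3(BJ)/6-31G(d)//B3LYP-D3(BJ)/def2-SVP in the gas phase, in electronic energy, between the reactant and the product, each at its lowest located minimum. Next come a -33.9 kcal/mol reaction energy at M06-2X/6-31G(d)//B3LYP-D3(BJ)/def2-SVP in the gas phase, in electronic energy, between the reactant and the product, each at its lowest located minimum and a -32.6 kcal/mol reaction energy at ωB97M-V/def2-TZVP//B3LYP-D3(BJ)/def2-SVP in the gas phase, in electronic energy, between the reactant and the product, each at its lowest located minimum. The remaining two are a -32.4 kcal/mol reaction energy at ωB97X-D/6-311+G(d,p)//B3LYP-D3(BJ)/def2-SVP in the gas phase, in electronic energy, between the reactant and the product, each at its lowest located minimum and a -31.2 kcal/mol reaction energy at ωB97X-D/def2-TZVP//B3LYP-D3(BJ)/def2-SVP in the gas phase, in electronic energy, between the reactant and the product, each at its lowest located minimum.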